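The reactant `ON=C1[CH2:8][NH:3][CH2:9]1` is a ring of four atoms. One ring carbon carries the oxime group, a carbon-nitrogen double bond whose nitrogen bears a hydroxyl group. On either side of that carbon sit two methylene carbons, C8 and C9, and both of them are bonded to the ring nitrogen N3, which carries one hydrogen of its own.

Which bonds must change? The products are `[H][H]` and `O[N-]C1=[CH:8][NH:3][CH+:9]1`. C8-H8 breaks, C9-H9 breaks, and H8-H9 forms. As drawn, the remaining ring has a positive formal charge on C9 and a negative one on the oxime nitrogen. The reacting atoms H9, C9, N3, C8 and H8 make up a ring of five atoms in the transition state.

What would one expect from the structures alone? The forecaster reasoned that joining two hydrogens from two ring carbons into one molecule should be very costly. The forecaster thought that H9 would leave C9 like a hydride, helped by the lone pair of N3. It reasoned that H8 would then pass from C8 onto H9 like a proton, with the oxime group expected to take up the negative charge. To the forecaster the loss of H8 from C8 and its joining to H9 should be one and the same motion. The forecaster argued that hydride motion followed by proton transfer would give a path in two stages through a single saddle. The forecaster judged that a charge-separated product should lie high in energy, so the transition state was expected to be late.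

Two conventions are needed for what comes next. For the energies, unless something else is named, an energy here is an electronic energy at B3LYP-D3(BJ)/def2-SVP in the gas phase, and a barrier is counted from the minimum at the reactant end of the path. For the bonds, the bond orders are of Wiberg's kind, in the IAO basis.

Where do the two hydrogens stand on the way up, and how do the two carbon-hydrogen bonds compare there? The calculation gives a point to look at: 25% into the stretch of the path in which the bonds change, the electronic energy at B3LYP-D3(BJ)/def2-SVP in the gas phase stands at 68.5 kcal/mol above the minimum at the reactant end of the path; H8-H9 is 1.24 Å long (bond order 0.20), C9-H9 is 1.47 Å long (0.66), C8-H8 is 1.44 Å long (0.67).

Does one of the carbon-hydrogen bonds go while the other waits? By the calculation, along the path C9-H9 and C8-H8 change together. On the shape of the path, the blind forecast that the path would run in two stages does not hold: along the path the bonds change in one stage.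

And the bond from C8 to H8 against the new bond between the hydrogens? On the sequence, the forecast that the two bonds would change together along the path holds: along the path C8-H8 and H8-H9 change together.

Where does the top of the path lie? According to the calculation, the transition state comes at 49% of the stretch of the path in which the bonds change. On its character, the blind forecast that the transition state would be late holds: judged by how far the bond changes have come, the transition state is late.

How high is that top? The calculation gives a barrier of 81.5 kcal/mol in electronic energy above the minimum at the reactant end of the path at B3LYP-D3(BJ)/def2-SVP in the gas phase. With the second functional on the same geometry it gives a barrier of 88.4 kcal/mol in electronic energy above the minimum at the reactant end of the path at ωB97M-V/def2-TZVP//B3LYP-D3(BJ)/def2-SVP in the gas phase. On the height, the blind forecast of 82.0 kcal/mol for the barrier in electronic energy above the minimum at the reactant end of the path at B3LYP-D3(BJ)/def2-SVP in the gas phase came out 0.5 kcal/mol too high, which counts as a hit.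

What is left of the old bonds beyond the saddle, and where does the energy stand once the hydrogen molecule is moving off the ring? The calculation gives a point on the product side: 77% into the stretch of the path in which the bonds change, the electronic energy at B3LYP-D3(BJ)/def2-SVP in the gas phase stands at 78.5 kcal/mol above the minimum at the reactant end of the path; H8-H9 is 0.80 Å long (bond order 0.84), C9-H9 is 2.06 Å long (0.12), C8-H8 is 2.05 Å long (0.12).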